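As drawn, the fluorinated diene `[CH2:4]=[CH:2]/[CH:3]=[CH:8]/F` meets one of two aldehydes, `[O:7]=[CH:6]C1OCCO1` or `[O:7]=[CH:6]c1ccccc1Cl`. The fluorine sits on C8, and C4 is the methylene end of the diene. On the aldehyde side, the one thing that changes is the group on the carbonyl carbon C6. In one member it is a 1,3-dioxolan-2-yl ring, a saturated five-membered ring with two oxygens on the carbon joined to C6. In the other it is a 2-chlorophenyl ring, with chlorine on the ring carbon next to the one joined to C6. So the change stands directly on an atom that gains a bond.

The reaction, drawn for the first member, is `F/[CH:8]=[CH:3]/[CH:2]=[CH2:4].C1COC([CH:6]=[O:7])O1>>F[C@H:8]1[CH:3]=[CH:2][CH2:4][O:7][C@@H:6]1C1OCCO1`. C8-C6 forms and C4-O7 forms. C6-O7 drops to a single bond, as do C8-C3 and C2-C4, while C3-C2 rises to a double bond. The 2-chlorophenyl member is the same reaction with the other aldehyde.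

The forecaster reasoned that the 1,3-dioxolan-2-yl group could not conjugate with the carbonyl. The forecaster argued that its two oxygens would pull electron density through the single bond and make C6 a better acceptor for C8. The 2-chlorophenyl group was expected to conjugate with the carbonyl and to give up part of that conjugation as C6 turned tetrahedral. The forecaster judged that the ortho chlorine would withdraw some density too but would also force the ring to twist. The forecaster concluded that the 1,3-dioxolan-2-yl member should have the lower barrier, with a clear gap to the other.

What follows is electronic energy at ωB97M-V/def2-TZVP on geometries from B3LYP-D3(BJ)/def2-SVP in the gas phase, with each barrier counted from the separated molecules, wherever nothing else is named. The members are compared by their exo transition states, and the endo ones are left out. The blind forecast that the 1,3-dioxolan-2-yl member would have the lower barrier holds: the barrier in electronic energy above the separated molecules at ωB97M-V/def2-TZVP//B3LYP-D3(BJ)/def2-SVP in the gas phase for the 2-chlorophenyl member, 27.6 kcal/mol, is higher than that for the 1,3-dioxolan-2-yl member, 20.5 kcal/mol. On the size of the effect, the blind forecast of 2.5 kcal/mol for the gap by which the 1,3-dioxolan-2-yl member would lie below the other, both barriers taken in electronic energy above the separated molecules at ωB97M-V/def2-TZVP//B3LYP-D3(BJ)/def2-SVP in the gas phase, came out 4.6 kcal/mol too small. Put directly, the barrier in electronic energy above the separated molecules at ωB97M-V/def2-TZVP//B3LYP-D3(BJ)/def2-SVP in the gas phase of the 1,3-dioxolan-2-yl member lies 7.1 kcal/mol below that of the 2-chlorophenyl member.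

Now to the transition states, where by bond order is meant the Wiberg bond order in the IAO basis, by charge the IAO charge, at B3LYP-D3(BJ)/def2-SVP. Start with C8-C6, the new bond at the atom bearing the group. The two members are about the same in the share of its change in bond order that C8-C6 has made, the charge on C8, the charge on C4 and the charge on O7, all at the transition state.

The other new bond, C4-O7, closes on the carbonyl oxygen attached to C6. Here, the share of its change in bond order that C4-O7 has made at the transition state of the 1,3-dioxolan-2-yl member, 36%, is smaller than that at the transition state of the 2-chlorophenyl member, 45%. C4-O7 and C8-C6 are about equally far along at the transition state of the 2-chlorophenyl member.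

C6 itself holds 0.11 e on C6 at the transition state of the 1,3-dioxolan-2-yl member and 0.13 e on C6 at the transition state of the 2-chlorophenyl member. The transition state is central in both members.

The step ends in the ring products `F[C@H]1C=CCO[C@@H]1C1OCCO1` and `F[C@@H]1C=CCO[C@H]1c1ccccc1Cl`. For these two, the reaction energy in electronic energy between the separate, relaxed molecules of the two sides at ωB97M-V/def2-TZVP//B3LYP-D3(BJ)/def2-SVP in the gas phase for the 2-chlorophenyl member, -25.3 kcal/mol, is higher than that for the 1,3-dioxolan-2-yl member, -32.7 kcal/mol.

Finally, the barrier in electronic energy above the separated molecules at B3LYP-D3(BJ)/def2-SVP in the gas phase for the 2-chlorophenyl member, 21.6 kcal/mol, is higher than that for the 1,3-dioxolan-2-yl member, 13.8 kcal/mol.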